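Which bonds between the labelled atoms have to be made and broken in `N#CC[C@H:8]1[CH2:3][O:2][C:1]1=O>>N#CC[CH:8]=[CH2:3].O=[C:1]=[O:2]`?

The step drawn here, read from left to right, is a loss of carbon dioxide from a beta-lactone ([2+2] cycloreversion to an alkene).

Two bonds break: C8-C1 and C3-O2. The other two bonds that change are present on both sides and differ in order: C8-C3 rises to a double bond, and O2-C1 rises to a double bond. No pair of labelled atoms that is unbonded in the reactant is bonded in the products, as all four reacting atoms are ring neighbours in the reactant.

What, then, is the reactant? `N#CC[C@H:8]1[CH2:3][O:2][C:1]1=O` is a four-membered ring of three carbons and one oxygen. Around the ring the atoms run C1, O2, C3, C8 and back to C1.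

What sits on each of these ring atoms? C1 is a carbonyl carbon: it bears an oxygen outside the ring through a double bond, and single bonds to O2 and C8. O2 bears nothing beyond its two ring bonds. C3 is a methylene carbon with two hydrogens. C8 bears one hydrogen and a side chain, a methylene carrying the cyano group, and it is a stereocentre as drawn. That methylene and the cyano group take part in none of the four changes.

What is new in the products? The alkene `[CH2:3]=[CH:8]CC#N` has the double bond C8-C3 at the end of its chain, and C8 is no longer a stereocentre. In `O=[C:1]=[O:2]` the new double bond is O2-C1, so C1 now bears two doubly bound oxygens.

Barriers from the reactant at its lowest located minimum, in electronic energy, in the gas phase, on geometries optimised at B3LYP-D3(BJ)/def2-SVP.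

45.5 kcal/mol at M06-2X/def2-TZVP, 44.3 kcal/mol at ωB97M-V/def2-TZVP: this step's barrier moves by -1.2 kcal/mol between the two.

Of its class 166 steps are computed alike: for them that move has a median of -0.6 kcal/mol, and eight of ten lie between -1.2 kcal/mol and 0.0 kcal/mol: this step lies at the lower edge of that span.

What to allow for on a next step of this class computed alike: 0.6 kcal/mol around the barrier at M06-2X/def2-TZVP with the class's median added, as in eight of ten or more of these steps.

For this step the sum is 44.9 kcal/mol and the barrier at ωB97M-V/def2-TZVP 44.3 kcal/mol: 0.6 kcal/mol apart, within the allowance.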